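I begin with the structures as drawn: `CC[C@H](n1c(/C=C/C(=O)/[CH:1]=[CH:8]/c2coc3ccccc3c2=O)ncc1)C.[CH:3]1=[CH:5][CH:6]=[CH:9]C1>>c1cccc2c(=O)c([C@@H:8]3[C@H:9]4[CH:6]=[CH:5][C@@H:3]([C@H:1]3C(/C=C/c3nccn3[C@H](C)CC)=O)C4)coc12`. I read the substrate. C1 and C8 share a double bond. C1 carries the ketone carbonyl. C8 carries the fused oxygen ring, which holds a ring ketone of its own. On the far side of the open ketone sits a vinyl chain ending in an imidazole ring. Now the cyclopentadiene. C9 and C3 are the outer carbons of its diene, and a methylene joins them.

Which bonds must form? C8-C9 and C1-C3. Then C1-C8 becomes a single bond. C9-C6 and C5-C3 drop to single bonds. C6-C5 becomes double. In the product the methylene bridges C9 and C3. I commit to that reading.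

As drawn, the step is a Diels-Alder reaction.

Before any number, I set down a blind forecast. The forecaster had the drawings, the bonds that change, the method and what was asked, but no number. The forecaster reasoned that C8 would be the electrophilic carbon, beta to the ketone. It expected electron flow from the diene to begin at C8. C8-C9 should then be the leading bond, with C1-C3 behind it. The forecaster thought the ring carbonyl would pull on C1 less effectively than the ketone pulls on C8. It expected the vinyl imidazole to weaken the ketone's acceptor power somewhat. The forecaster concluded that the imbalance between the two bonds should stay moderate.

The barrier came next in that reasoning. The forecaster reasoned that the partners would have to give up part of their attraction. It expected lost conjugation and the donating imidazole to raise the barrier too. The forecaster thought that remaining contact between the partners and the extended acceptor system would pull the other way. It concluded that the balance of these effects would fix the value.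

Now the calculation. Behind both geometries and energies stands OrbMol v2, which is a neural network potential. The potential was trained to match ωB97M-V with def2-TZVPD. A small network taught on like steps at the potential's target DFT level corrected geometries and energies alike. Counting starts at the complex of the two partners, with gas-phase electronic energy.

How high is the step? The computation finds a barrier that comes to 21.0 kcal/mol. The blind forecast of 17.0 kcal/mol for the barrier lies 4.0 kcal/mol under the calculated value. Just one starting arrangement and conformer of the partners was followed.

I set the two sides against each other next. Between them I note an energy change of -18.5 kcal/mol, from one end of the path to the other.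

I look at the product. There I find a C8-C9 length of 1.57 Å at the end of the path and C1-C3 at 1.57 Å at the path's product end.

Now the saddle point itself. Charges and Wiberg bond orders come from GFN2-xTB. The saddle point shows a C8-C9 bond order of 0.38 at the saddle point and a C1-C3 bond order of 0.26. The bond between the alkene carbons comes in with a C1-C8 bond order of 1.40. The ring of the cyclopentadiene has a C9-C6 bond order of 1.42, a C6-C5 bond order of 1.41 and a C5-C3 bond order of 1.48.

The lengths remain. I take the bond at C8 now. The saddle point has a C8-C9 distance of 2.09 Å. The guess of 2.10 Å for C8-C9 is 0.01 Å longer than the calculated value.

One bond is left. The same picture has C1-C3 of length 2.32 Å in the transition structure. The guess of 2.50 Å for C1-C3 is 0.18 Å longer than the calculated value. The carbonyl group on the alkene lies under the diene (endo), and the other approach is not told here.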